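For `Clc1cccc([C@H:1]([CH:8]=[CH2:5])[O:2][C:4]#[N:9])c1>>Clc1cccc(/[CH:1]=[CH:8]/[CH2:5][N:9]=[C:4]=[O:2])c1`, what happens at the bonds N9-C5 and O2-C1, and what does the calculation say of the barrier?

As drawn, from left to right, this step is a [3,3]-sigmatropic rearrangement of an allylic cyanate or thiocyanate to an isocyanate or isothiocyanate. N9-C5 is the bond to make and O2-C1 the bond to break. The reactant is an allylic cyanate. Its C1 is a stereocentre bearing a hydrogen, a meta-chlorophenyl group, O2 and a vinyl group made of C8 and C5, with C5 as the methylene end. O2 is singly bonded to C4, and C4 is triply bonded to N9. The product is an isocyanate. C8-C5 drops to a single bond, which leaves C5 as a methylene carbon between C8 and N9. C1-C8 rises to a double bond, drawn trans, and C1 is a stereocentre no longer. C4-O2 rises to a double bond, and N9-C4 is drawn double in the product. At the saddle point the reacting atoms form a ring of six atoms: C1, C8, C5, N9, C4 and O2.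

A solvent model enters by single points alone, on the geometries optimised in the gas phase; the zero of every barrier is the reactant at its lowest located minimum; the level is B3LYP-D3(BJ)/def2-SVP throughout, and the kind of energy is electronic. This step's barrier is 6.4 kcal/mol in a conductor-like polarizable continuum model of acetonitrile and 5.7 kcal/mol in the SMD (solvation model based on density) continuum model of acetonitrile: a change of -0.7 kcal/mol. Taking the 384 counted steps of the class together, eight of ten shifts lie from -1.3 kcal/mol to -0.3 kcal/mol, around a median of -0.7 kcal/mol; this step belongs to those counted and lies within that span. When a further step of the class is taken up, take 0.7 kcal/mol off the value in the conductor-like model of acetonitrile, and the result estimates that step's barrier in the SMD model of acetonitrile, the margin being 0.6 kcal/mol, the span's greatest distance from the median; that margin is on the change of model alone; at 0.6 kcal/mol the margin is over half of the median's 0.7 kcal/mol: the rule says which way the barrier shifts rather than how far. For the step at hand, 6.4 kcal/mol less 0.7 kcal/mol gives 5.7 kcal/mol, the very value computed in the SMD model of acetonitrile, to the tenth; had nothing been taken off, 0.7 kcal/mol would lie between the two.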